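I begin with what is drawn: `c1c(OC)c(c(OC)cc1C(=O)c1n[nH]c2c(c(OC)ccc21)[C:5]#[CH:2])OC.[N-:9]=[N+:3]=[N:8]C1CCCCC1>>c1(c2c(ccc1OC)c(C(=O)c1cc(OC)c(OC)c(c1)OC)n[nH]2)-[c:5]1[n:9][n:3][n:8]([cH:2]1)C1CCCCC1`.

The forecaster thought that this alkyne was not strongly activated. The forecaster was shown the structures, the bonds that change, the method and the questions, but no number. It reasoned that the indazole ring would be only a mild conjugating substituent. It judged that the plain secondary alkyl group on the azide would offer little help either. It concluded that neither partner would gain much polar stabilisation.

I pin down the drawing before going on. The drawing shows a cycloaddition of an azide to a terminal alkyne that gives the 1,4-triazole. C5 is bonded to the indazole ring. C2 is the terminal carbon and carries the hydrogen. N8 bears the cyclohexyl group, N3 is the middle azide nitrogen, and N9 is the far one. C2-N8 forms. C5-N9 forms. The product has a new five-membered ring. That much is settled, so I go back to the forecaster's reasoning.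

The forecaster reasoned that the main cost would be bending the azide and the alkyne out of linearity. It expected the stabilisation of the new ring to appear only late. The forecaster judged these costs enough to fix a figure for the barrier.

Then came the geometry. The forecaster expected the two forming bonds to differ in length. It reasoned that the terminal carbon C2 should approach N8 closely. It expected C5 to come in less closely, with the ortho methoxy group and the indazole nitrogen-hydrogen side beside it. It thought that N9 would be less advanced in its bonding.

Now I turn to the calculation. The origin of both geometries and energies is the neural network potential OrbMol v2. The potential mimics ωB97M-V/def2-TZVPD. A small network trained on similar steps at the potential's target DFT level corrected both geometries and energies. Energies are gas-phase electronic energy, counted from the complex of both partners.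

I take the energy of the whole step. The calculation puts it at a -73.2 kcal/mol reaction energy between the path's two minima.

What is the barrier? I write down a 26.4 kcal/mol barrier. The blind guess of 24.0 kcal/mol for the barrier turned out 2.4 kcal/mol too low. A single conformer and arrangement of the partners was followed, and a lower one is not ruled out.

Now the bonds. GFN2-xTB yielded both the charges and the Wiberg bond orders. I look at the alkyne carbons and note C2-C5 with a bond order of 2.54 in the transition structure. In the azide I note N8-N3 with a bond order of 1.51 and N3-N9 with a bond order of 2.07. The two forming bonds show C2-N8 with a bond order of 0.24 and C5-N9 with a bond order of 0.21.

Lengths come next, one bond at a time. I write down C2-N8 at 1.35 Å at the product end of the path. I set beside it C2-N8 at 2.13 Å at the saddle. The guess of 2.05 Å for C2-N8 lay 0.08 Å too short.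

I do the same for the other new bond: C5-N9 at 1.36 Å at the path's end, then C5-N9 at 2.25 Å in the transition state. The forecast of 2.25 Å for C5-N9 came out right to the printed digit.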